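The ring in which the bonds change has five atoms, and the drawn reaction names them: `C=CC[N:8]=[N+:3]=[N-:1].C[C:6](C(=O)C(F)(F)F)=[CH2:7]>>C=CC[N:8]1[N:3]=[N:1][CH2:7][C@:6]1(C)C(=O)C(F)(F)F`. N8, N3 and N1 belong to the azide chain, which carries an allyl group on N8. C6 and C7 are the two carbons of the alkene, and C6 also bears a methyl group and a carbonyl group with a trifluoromethyl group on it.

As drawn, from left to right, this step is a 1,3-dipolar cycloaddition of an azide to an alkene.

Two bonds form, N8-C6 and N1-C7. C6-C7 drops to a single bond, and N8-N3 drops to a single bond. The transition state is s-trans with respect to the non-reacting carbonyl group on C6.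

How high is the saddle point of this step, and does its height come as one number or as several? Unless something else is named, an energy here is an electronic energy at ωB97M-V/def2-TZVP on geometries from B3LYP-D3(BJ)/def2-SVP in the gas phase, and a barrier is counted from the separated molecules. On that footing the calculation finds a 16.7 kcal/mol barrier in electronic energy above the separated molecules at ωB97M-V/def2-TZVP//B3LYP-D3(BJ)/def2-SVP in the gas phase.

What happens as the bare electronic energy gives way to other kinds of energy? The next entry is a 17.7 kcal/mol barrier in electronic energy with zero-point energy above the separated molecules at ωB97M-V/def2-TZVP//B3LYP-D3(BJ)/def2-SVP in the gas phase. Enthalpy brings a 17.1 kcal/mol barrier in enthalpy above the separated molecules at ωB97M-V/def2-TZVP//B3LYP-D3(BJ)/def2-SVP in the gas phase.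

And the free energy? The free energy of activation is the difference in Gibbs free energy between the transition state and the separated reactants at a given temperature and standard state. The first value of this kind is a 32.0 kcal/mol barrier in free energy (harmonic, 1 atm) above the separated molecules at ωB97M-V/def2-TZVP//B3LYP-D3(BJ)/def2-SVP in the gas phase. A new standard state brings a 30.1 kcal/mol barrier in free energy (harmonic, 1 M) above the separated molecules at ωB97M-V/def2-TZVP//B3LYP-D3(BJ)/def2-SVP in the gas phase. A separate treatment of the low modes brings a 32.1 kcal/mol barrier in free energy (low modes after Grimme, 1 atm) above the separated molecules at ωB97M-V/def2-TZVP//B3LYP-D3(BJ)/def2-SVP in the gas phase. Both choices at once bring a 30.2 kcal/mol barrier in free energy (low modes after Grimme, 1 M) above the separated molecules at ωB97M-V/def2-TZVP//B3LYP-D3(BJ)/def2-SVP in the gas phase.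

How large are these moves when they are written as shifts on the geometry's own level? Going from electronic energy to enthalpy at B3LYP-D3(BJ)/def2-SVP in the gas phase moves the barrier, counted from the separated molecules, by 0.4 kcal/mol, which counts as about the same. For the harmonic case, going from electronic energy to free energy (harmonic, 1 atm) at B3LYP-D3(BJ)/def2-SVP in the gas phase raises the barrier, counted from the separated molecules, by 15.3 kcal/mol. For the low modes, going from electronic energy to free energy (low modes after Grimme, 1 M) at B3LYP-D3(BJ)/def2-SVP in the gas phase raises the barrier, counted from the separated molecules, by 13.5 kcal/mol.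

What remains if the structures stay put and only the method of the energy changes? Keeping the structures of the saddle point and of the minima on both sides as B3LYP-D3(BJ)/def2-SVP gave them, the barrier in electronic energy above the separated molecules in the gas phase is 8.7 kcal/mol at B3LYP-D3(BJ)/def2-SVP, 18.1 kcal/mol at B3LYP/6-31G(d), 12.1 kcal/mol at M06-2X/6-31G(d), 18.8 kcal/mol at M06-2X/def2-TZVP and 16.7 kcal/mol at ωB97M-V/def2-TZVP.

Three of these values can also be set against the starting one. To begin with, in electronic energy in the gas phase, the change from B3LYP-D3(BJ)/def2-SVP to B3LYP/6-31G(d)//B3LYP-D3(BJ)/def2-SVP raises the barrier, counted from the separated molecules, by 9.4 kcal/mol. Next, in electronic energy in the gas phase, the change from B3LYP-D3(BJ)/def2-SVP to M06-2X/6-31G(d)//B3LYP-D3(BJ)/def2-SVP raises the barrier, counted from the separated molecules, by 3.4 kcal/mol. Finally, in electronic energy in the gas phase, the change from B3LYP-D3(BJ)/def2-SVP to M06-2X/def2-TZVP//B3LYP-D3(BJ)/def2-SVP raises the barrier, counted from the separated molecules, by 10.1 kcal/mol.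

Where does the step lead, once the ring has closed? The step has a -17.0 kcal/mol reaction energy in electronic energy between the minima at the two ends of the path at B3LYP-D3(BJ)/def2-SVP in the gas phase. The same path has a -21.9 kcal/mol reaction energy in electronic energy between the minima at the two ends of the path at ωB97M-V/def2-TZVP//B3LYP-D3(BJ)/def2-SVP in the gas phase.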